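Starting from `N#C[C@:7]12[CH:9]=[CH:2][C@H:1]([CH2:10][CH2:3]1)[C:8](C(F)(F)F)=[C:6]2[N+](=O)[O-]>>N#C[c:7]1[cH:9][cH:2][cH:1][c:8](C(F)(F)F)[c:6]1[N+](=O)[O-].[CH2:10]=[CH2:3]`, what becomes of C7-C3 and C1-C10, and which bonds are made?

The step drawn here, read from left to right, is a retro-Diels-Alder loss of an alkene from a bicyclooctadiene to an arene. C7-C3 and C1-C10 break, and no pair of atoms that is unbonded in the reactant ends up bonded in a product. Read the reactant from its two bridgeheads, C7 and C1, which are joined by three two-carbon bridges. One bridge runs through C9 and C2, with C9 on C7 and C2 on C1, and is drawn with a double bond. A second runs through C6 and C8, with C6 on C7 and C8 on C1, and is also drawn with a double bond. The third is saturated and runs through C3 and C10, with C3 on C7 and C10 on C1. C7 carries the cyano group and C1 a hydrogen, while C6 bears the nitro group and C8 the trifluoromethyl group. The two breaking bonds set the third bridge free as ethene, in which C10-C3 rises to a double bond. The other six carbons, C7, C9, C2, C1, C8 and C6, make up the six-membered ring of the arene. C7-C9, C7-C6, C2-C1 and C1-C8, drawn single in the reactant, gain double-bond character. C9-C2 and C8-C6, drawn double in the reactant, are ring bonds of the arene in the product.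

Every barrier is taken from the reactant at its lowest located minimum; the structures are the gas-phase ones throughout, and a solvent model is laid on them in single-point calculations; the barriers told here are electronic energies, all at B3LYP-D3(BJ)/def2-SVP. The barrier of this step is 26.3 kcal/mol in the gas phase, 26.0 kcal/mol in a conductor-like polarizable continuum model of toluene, and the shift is -0.3 kcal/mol. With 158 steps of this class counted, the shift of the barrier has -0.4 kcal/mol as its median and -0.6 kcal/mol to -0.1 kcal/mol as the span of eight in ten; this step, itself counted, lies within that span. Should a further step of the class come up, the barrier in the conductor-like model of toluene is estimated as the one in the gas phase less 0.4 kcal/mol; that estimate has a margin of 0.3 kcal/mol, the span's greatest distance from the median; the margin takes up the spread of the shift: how near a continuum model comes to a real solvent is another matter; the margin of this class is larger than half of its median shift (0.3 kcal/mol against 0.4 kcal/mol): in eight of ten counted steps the barrier shifts the same way, by -0.6 kcal/mol at one end and -0.1 kcal/mol at the other. For the step at hand, 26.3 kcal/mol less 0.4 kcal/mol gives 25.9 kcal/mol, beside 26.0 kcal/mol computed in the conductor-like model of toluene, a distance of 0.1 kcal/mol, inside the margin; without the 0.4 kcal/mol of the rule the gap is 0.3 kcal/mol. B3LYP-D3(BJ)/def2-SVP puts this step's gas-phase barrier too low: on the same geometries ωB97M-V/def2-TZVP gives 34.3 kcal/mol.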